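`CC(=O)[C@H:4](C)[CH2:7][O:5][CH:1]=[O:9]`

Draw the two substrates and the reacting part looks the same in both: a formate ester on a methylene carbon, C7, next to a carbon, C4, that carries one hydrogen, H4, and one methyl group. The acetyl member is `CC(=O)[C@H:4](C)[CH2:7][O:5][CH:1]=[O:9]` and the methoxymethyl member is `COC[C@@H:4](C)[CH2:7][O:5][CH:1]=[O:9]`. In the first, the carbonyl carbon of the acetyl group is bonded directly to C4. In the second, a methylene carbon is bonded to C4 and the ether oxygen sits one atom further out.

With the acetyl group in place and labels on the reacting atoms, the reaction is `CC(=O)[C@H:4](C)[CH2:7][O:5][CH:1]=[O:9]>>CC(=O)[C:4](C)=[CH2:7].[O:5]=[CH:1][OH:9]`. Reading across the arrow, O9 of the formyl group picks up H4, H4-C4 breaks, C7-O5 breaks, C1-O9 drops to a single bond, and C1-O5 and C4-C7 each rise to a double bond. The atoms H4, O9, C1, O5, C7 and C4 make up a ring of six atoms at the transition state. The products are formic acid, `O=CO`, and an alkene: `[CH2:7]=[C:4](C)C(C)=O` from the acetyl member and `[CH2:7]=[C:4](C)COC` from the methoxymethyl member. The one change in the pair is the group on C4, the very atom that gives up H4 and ends up doubly bonded to C7.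

The forecaster reasoned that a carbonyl on C4 would weaken the bond to H4. It also reasoned that the new double bond would be conjugated with the ketone and that this would be felt already at the transition state. The forecaster thought the ether oxygen of the methoxymethyl member stood too far from C4 to do either. The forecaster concluded that the acetyl member would have the lower barrier by a clear margin.

What follows is electronic energy at ωB97M-V/def2-TZVP on geometries from B3LYP-D3(BJ)/def2-SVP in the gas phase wherever nothing else is named, with each barrier counted from the reactant at its lowest located minimum. The blind forecast that the acetyl member would have the lower barrier holds: the barrier in electronic energy above the reactant at its lowest located minimum at ωB97M-V/def2-TZVP//B3LYP-D3(BJ)/def2-SVP in the gas phase for the methoxymethyl member, 53.9 kcal/mol, is higher than that for the acetyl member, 46.3 kcal/mol. On the size of the gap, the blind forecast of 3.0 kcal/mol for the gap by which the acetyl member would lie below the other, both barriers taken in electronic energy above the reactant at its lowest located minimum at ωB97M-V/def2-TZVP//B3LYP-D3(BJ)/def2-SVP in the gas phase, came out 4.6 kcal/mol too small. Going from one member to the other, the barrier in electronic energy above the reactant at its lowest located minimum at ωB97M-V/def2-TZVP//B3LYP-D3(BJ)/def2-SVP in the gas phase of the acetyl member lies 7.6 kcal/mol below that of the methoxymethyl member. Alongside it, the barrier in electronic energy above the reactant at its lowest located minimum at B3LYP-D3(BJ)/def2-SVP in the gas phase for the methoxymethyl member, 50.4 kcal/mol, is higher than that for the acetyl member, 41.7 kcal/mol.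

Now to the transition states, one bond at a time. By bond order is meant the Wiberg bond order in the IAO basis, by charge the IAO charge, at B3LYP-D3(BJ)/def2-SVP. Start on the carbon that carries the group, with the bond that breaks there: H4-C4 at the transition state of the acetyl member, 1.43 Å, is longer than that bond at the transition state of the methoxymethyl member, 1.30 Å. At the receiving end of the hydrogen, H4-O9 at the transition state of the methoxymethyl member, 1.33 Å, is longer than that bond at the transition state of the acetyl member, 1.20 Å. Across the ring, at the bond to the ester oxygen, C7-O5 at the transition state of the acetyl member, 1.82 Å, is shorter than that bond at the transition state of the methoxymethyl member, 2.02 Å.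

Within the acetyl member, H4-C4 is further along than C7-O5 at the transition state of the acetyl member, and H4-O9 is further along than C7-O5 at the transition state of the acetyl member. For the hydrogen in flight, H4-C4 and H4-O9 are about equally far along at the transition state of the acetyl member. As for the place on the path, the transition state is central in both members. Both members end at the separated alkene and formic acid, where the reaction energy in electronic energy between the separate, relaxed molecules of the two sides at ωB97M-V/def2-TZVP//B3LYP-D3(BJ)/def2-SVP in the gas phase for the acetyl member, 14.1 kcal/mol, is lower than that for the methoxymethyl member, 16.3 kcal/mol.

The charges on the ring atoms remain. On the carbon with the group, the charge on C4 at the transition state of the acetyl member, -0.25 e, is more negative than that at the transition state of the methoxymethyl member, -0.18 e. At the other end of the new double bond, the charge on C7 at the transition state of the methoxymethyl member, -0.05 e, and that at the transition state of the acetyl member, -0.04 e, are about the same. On the oxygen that leaves C7, the charge on O5 at the transition state of the methoxymethyl member, -0.46 e, is more negative than that at the transition state of the acetyl member, -0.38 e. On the oxygen that takes up the hydrogen, the charge on O9 at the transition state of the methoxymethyl member, -0.47 e, is more negative than that at the transition state of the acetyl member, -0.42 e.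

Does the charge on O9 at the transition state go along with the barrier here?

In this pair the lower barrier in electronic energy above the reactant at its lowest located minimum at ωB97M-V/def2-TZVP//B3LYP-D3(BJ)/def2-SVP in the gas phase goes with the less negative charge on O9 at the transition state.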